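The reactant `O=[C:8]1CC[N:3]=[CH:2][NH:6]1` is a six-membered ring. The carbonyl carbon C8 carries its oxygen, a methylene group and the nitrogen N6, which bears a hydrogen. N6 is joined to C2, a carbon with one hydrogen, and C2 is drawn with a double bond to N3. From N3 a chain of two methylene groups leads back to C8.

What has to happen to reach `[H]/[N:6]=[CH:2]/[N:3]1CC[C:8]1=O`? The bond C8-N3 forms and the bond N6-C8 breaks. As drawn, N6-C2 rises to a double bond and C2-N3 drops to a single bond. The acyl carbon thus moves from one nitrogen of the unit around C2 to the other. The product holds a four-membered ring, and N6 stands outside it with its hydrogen.

The forecaster pictured the lone pair of N3 attacking the carbonyl carbon, with N6 expected to leave afterwards. It reasoned that C8 would have to turn toward N3 and give up its amide conjugation before N6 could depart. The new bond was therefore expected to run ahead of the breaking one. The forecaster thought that the path would fall into an addition part and a cleavage part over a single saddle point. The forecaster judged the product to be much poorer in energy than the reactant, and it reasoned that the transition state should then come late. The forecaster argued that the lost conjugation, the tight arrangement of the reacting atoms and the costly product should add up to a very large barrier.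

Now the path itself, from the reactant end. Two conventions come in here: unless something else is named, an energy here is an electronic energy at B3LYP-D3(BJ)/def2-SVP in the gas phase, and a barrier is counted from the minimum at the reactant end of the path, and charges are IAO charges and bond orders are Wiberg bond orders in the IAO basis.

Where do C8 and its two nitrogens stand at the start of the stretch? In the calculation, at 1% of the stretch of the path in which the bonds change the electronic energy at B3LYP-D3(BJ)/def2-SVP in the gas phase is 22.6 kcal/mol above the minimum at the reactant end of the path, with C8-N3 at 2.60 Å (bond order 0.01), N6-C8 at 1.43 Å (0.99).

The place to look at next is the other end of the stretch, again at the two distances from C8. There at 99% of that stretch the energy is 40.2 kcal/mol, with C8-N3 at 1.46 Å (bond order 0.96), N6-C8 at 2.62 Å (0.01).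

Which of the two bonds at C8 moves when? On the sequence, the blind forecast that C8-N3 would change before N6-C8 along the path does not hold: along the path N6-C8 and C8-N3 change together.

Does the path show separate parts? The forecast that the path would run in two stages does not hold: along the path the bonds change in one stage.

Where on this stretch does the saddle point sit? With the four reacting atoms closed into a ring there, the forecast that the transition state would be late does not hold: judged by how far the bond changes have come, the transition state is central.

How high is the top? The path passes over a barrier in electronic energy above the minimum at the reactant end of the path at B3LYP-D3(BJ)/def2-SVP in the gas phase that comes to 73.2 kcal/mol. A second treatment on the same geometries yields a barrier in electronic energy above the minimum at the reactant end of the path at ωB97M-V/def2-TZVP//B3LYP-D3(BJ)/def2-SVP in the gas phase that comes to 71.4 kcal/mol. As for the height, the blind forecast of 45.0 kcal/mol for the barrier in electronic energy above the minimum at the reactant end of the path at B3LYP-D3(BJ)/def2-SVP in the gas phase came out 28.2 kcal/mol too low.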